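I start from the bonds in `C/[CH:9]=[CH:2]\CC#N.Clc1ccc([C:8](=[O:10])[O:7][OH:3])cc1>>C[C@H:9]1[C@@H:2](CC#N)[O:3]1.Clc1ccc([C:8]([OH:10])=[O:7])cc1`: C9-O3 and C2-O3 must form, H3-O10 must form as well, and O3-H3 and O3-O7 must break. As drawn, from left to right, this step is an epoxidation of an alkene by a peracid (the Prilezhaev reaction).

I read the left side. In `C/[CH:9]=[CH:2]\CC#N` the double bond joins C9 and C2. C9 carries the methyl group, and C2 carries the methylene that bears the cyano group. In `[O:10]=[C:8]([O:7][OH:3])c1ccc(Cl)cc1` the chain runs from C8 through O7 and O3 to H3, and O10 is double-bonded to C8.

Now I read the right side. O3 bridges C9 and C2, and `C[C@@H:9]1[O:3][C@@H:2]1CC#N` has a three-membered ring of C9, C2 and O3. C9-C2 drops to a single bond. O7-C8 rises to a double bond. C8-O10 drops to a single bond. H3 leaves O3 and ends on O10, and that gives `O=C(O)c1ccc(Cl)cc1`.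

I pin down the structures. The saddle point and the minima on both sides were optimised at B3LYP-D3(BJ)/def2-SVP, in gas phase. Every other level is a single point on those geometries. Three such levels are open: B3LYP-D3(BJ)/6-31G(d), B3LYP-D3(BJ)/def2-TZVP and ωB97X-D/def2-TZVP. What does going to each of them do to the barrier? Which way does each shift go, and by how much? What does the barrier read at each level?

I fix the convention: energies are given in electronic energy at B3LYP-D3(BJ)/def2-SVP in the gas phase, unless something else is named, and a barrier is counted from the separated molecules.

I change the basis set and keep everything else. In the calculation, with B3LYP-D3(BJ)/def2-SVP as the reference, B3LYP-D3(BJ)/6-31G(d)//B3LYP-D3(BJ)/def2-SVP gives a barrier, counted from the separated molecules, that is 1.7 kcal/mol lower, in electronic energy in the gas phase. I move on to the other basis set. By the computed energies, with B3LYP-D3(BJ)/def2-SVP as the reference, B3LYP-D3(BJ)/def2-TZVP//B3LYP-D3(BJ)/def2-SVP gives a barrier, counted from the separated molecules, that is 2.0 kcal/mol higher, in electronic energy in the gas phase. Now I change functional and basis set at once. For this last single point, the computed shift is plain: with B3LYP-D3(BJ)/def2-SVP as the reference, ωB97X-D/def2-TZVP//B3LYP-D3(BJ)/def2-SVP gives a barrier, counted from the separated molecules, that is 11.4 kcal/mol higher, in electronic energy in the gas phase.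

Now I want the barriers themselves, in the same order. I begin with the geometry's own level, where the calculation gives a barrier of 11.0 kcal/mol at B3LYP-D3(BJ)/def2-SVP in the gas phase, in electronic energy, above the separated molecules. Next comes a barrier of 9.3 kcal/mol at B3LYP-D3(BJ)/6-31G(d)//B3LYP-D3(BJ)/def2-SVP in the gas phase, in electronic energy, above the separated molecules. Then I write down a barrier of 13.0 kcal/mol at B3LYP-D3(BJ)/def2-TZVP//B3LYP-D3(BJ)/def2-SVP in the gas phase, in electronic energy, above the separated molecules. The final entry is a barrier of 22.4 kcal/mol at ωB97X-D/def2-TZVP//B3LYP-D3(BJ)/def2-SVP in the gas phase, in electronic energy, above the separated molecules.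

One question remains. What separates the two reactants from the two products at each level? I keep the same order. The computed start is a reaction energy of -51.1 kcal/mol at B3LYP-D3(BJ)/def2-SVP in the gas phase, in electronic energy, between the separate, relaxed molecules of the two sides. Next I note a reaction energy of -49.4 kcal/mol at B3LYP-D3(BJ)/6-31G(d)//B3LYP-D3(BJ)/def2-SVP in the gas phase, in electronic energy, between the separate, relaxed molecules of the two sides. Then comes a reaction energy of -48.4 kcal/mol at B3LYP-D3(BJ)/def2-TZVP//B3LYP-D3(BJ)/def2-SVP in the gas phase, in electronic energy, between the separate, relaxed molecules of the two sides. I close the list with a reaction energy of -53.9 kcal/mol at ωB97X-D/def2-TZVP//B3LYP-D3(BJ)/def2-SVP in the gas phase, in electronic energy, between the separate, relaxed molecules of the two sides.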